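We begin with what stands on the board: `[H]/N=C(/C)[N:6]=[C:5]=C.[CH4:1]>>[H]/N=C(/C)[NH:6][C:5](=C)[CH3:1]`. Methane is one partner, and its C1-H1 bond breaks. C1-C5 forms, N6-H1 forms, and N6-C5 drops to a single bond. At the transition state the reacting atoms form a ring of four atoms. The other partner carries a group on N6. In the 1-iminoethyl member that partner is `[H]/N=C(/C)[N:6]=[C:5]=C`, and in the iminomethyl (cis) member it is `[H]/N=C\[N:6]=[C:5]=C`. The two groups differ at the imine carbon bonded to N6: a methyl group on it in the one, a hydrogen in the other. That imine carbon stands next to N6, and it gains or loses no bond itself.

What would one expect from the structures alone? The forecaster judged that the differing group would stay clear of the approaching methane. The forecaster reasoned that the imine arm would draw density from N6. It reasoned that a methyl on the imine carbon would donate weakly and would partly offset that pull. N6 should then be a slightly better acceptor of H1. The forecaster expected the 1-iminoethyl member to have the lower barrier, and it guessed a figure for the gap.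

Energies are given in electronic energy at ωB97M-V/def2-TZVP//B3LYP-D3(BJ)/def2-SVP in the gas phase, unless something else is named, and a barrier is counted from the complex of the two partners. On the direction of the effect, the blind forecast that the 1-iminoethyl member would have the lower barrier does not hold: the barrier in electronic energy above the complex of the two partners at ωB97M-V/def2-TZVP//B3LYP-D3(BJ)/def2-SVP in the gas phase for the iminomethyl (cis) member, 75.5 kcal/mol, is lower than that for the 1-iminoethyl member, 77.8 kcal/mol. Now its size. The blind forecast of 1.2 kcal/mol for the gap by which the 1-iminoethyl member would lie below the other, both barriers taken in electronic energy above the complex of the two partners at ωB97M-V/def2-TZVP//B3LYP-D3(BJ)/def2-SVP in the gas phase, came out 3.5 kcal/mol too large. In the calculation, the barrier in electronic energy above the complex of the two partners at ωB97M-V/def2-TZVP//B3LYP-D3(BJ)/def2-SVP in the gas phase of the iminomethyl (cis) member lies 2.3 kcal/mol below that of the 1-iminoethyl member.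

Let us turn to the two saddle points. Bond orders are Wiberg bond orders in the IAO basis, at B3LYP-D3(BJ)/def2-SVP. The varied group stands beside N6. We look at N6-H1, then at the two bonds at C1. On the board we write 1.85 Å for C1-C5 and 1.47 Å for N6-H1 and 1.27 Å for C1-H1 at the transition state of the 1-iminoethyl member. Beside it goes 1.82 Å for C1-C5 and 1.49 Å for N6-H1 and 1.26 Å for C1-H1 at the transition state of the iminomethyl (cis) member. Comparing the two members, the two members are about the same in the N6-H1 distance, the C1-H1 distance, the mean share of their change in bond order that the three forming and breaking bonds have made and the synchronicity, all at the transition state.

How far has each bond come inside one member? At the transition state of the 1-iminoethyl member, N6-H1 is less advanced than C1-C5, and at the transition state of the 1-iminoethyl member, N6-H1 is less advanced than C1-H1. We ask the same of the other member. At the transition state of the iminomethyl (cis) member, N6-H1 is less advanced than C1-C5, and at the transition state of the iminomethyl (cis) member, N6-H1 is less advanced than C1-H1. For the remaining pair of its bonds, C1-H1 and C1-C5 are about equally far along at the transition state of the iminomethyl (cis) member. And where on the path do we stand? Here the transition state is central in both members.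

The step ends at `[H]/N=C(/C)NC(=C)C` in the one member and at `[H]/N=C\NC(=C)C` in the other. For these two ends, the reaction energy in electronic energy between the minima at the two ends of the path at ωB97M-V/def2-TZVP//B3LYP-D3(BJ)/def2-SVP in the gas phase for the 1-iminoethyl member, -26.0 kcal/mol, is higher than that for the iminomethyl (cis) member, -29.6 kcal/mol.

Two entries remain for the board. We write down a barrier of 76.1 kcal/mol in electronic energy above the complex of the two partners at B3LYP-D3(BJ)/def2-SVP in the gas phase for the 1-iminoethyl member. Next to it stands a barrier of 74.0 kcal/mol in electronic energy above the complex of the two partners at B3LYP-D3(BJ)/def2-SVP in the gas phase for the iminomethyl (cis) member.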